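`C[C@@H:7]1[CH:9]=[C:3](c2ccccc2Cl)[CH2:1][C:4](=O)[O:8]1`

As drawn, a methyl group sits on C7, an ortho-chlorophenyl group sits on C3, and C4 is the carbonyl carbon bonded to the ring oxygen O8 in `C[C@@H:7]1[CH:9]=[C:3](c2ccccc2Cl)[CH2:1][C:4](=O)[O:8]1>>C/[CH:7]=[CH:9]\[C:3](c1ccccc1Cl)=[CH2:1].O=[C:4]=[O:8]`. As drawn, from left to right, this step is a retro-hetero-Diels-Alder loss of carbon dioxide from a 3,6-dihydro-2-pyranone to a diene. The reactant is a six-membered cyclic ester with one double bond in the ring. C7 is its one stereocentre, and C1 is a methylene carbon between C3 and C4. The product side holds two molecules: an open-chain conjugated diene that carries the methyl and ortho-chlorophenyl groups, and carbon dioxide. Two bonds break, C1-C4 and C7-O8. Both are ring bonds, and with their loss the ring is gone. Carbon dioxide consists of C4, O8 and the former carbonyl oxygen. No bond on the product side joins two atoms that were unbonded in the reactant. C1-C3 rises to a double bond, and C9-C7 rises to a double bond. C3-C9 drops to a single bond, the central link of the diene. O8-C4 rises to a double bond in carbon dioxide. C1 ends as the terminal methylene of the diene, and C3, an inner diene carbon, bears the ortho-chlorophenyl group. The double bond C9-C7 is drawn cis, with the methyl group and C3 on the same side. On the product side C7 is no stereocentre. In this class one molecule becomes two; each reaction energy is the difference between the separate, relaxed molecules of the two sides: what the product side has, less what the reactant side has; geometries, harmonic frequencies and energies are all computed at B3LYP-D3(BJ)/def2-SVP in the gas phase. In electronic energy the reaction energy is 5.7 kcal/mol, with zero-point energy 2.1 kcal/mol: this step's correction comes to -3.6 kcal/mol. The correction is a change in zero-point energy, the energy that every vibration keeps even at absolute zero: where one molecule splits, some of its vibrations turn into translation and rotation of the two parts, which takes from the product side's zero-point energy. Whatever the class, over 8,144 computed steps in which one molecule becomes two, the largest with 24 non-hydrogen atoms, the corrections have their median at -3.8 kcal/mol; -5.0 kcal/mol to -2.4 kcal/mol holds four in five; a step of an unknown class can go by this: take 3.8 kcal/mol off its electronic reaction energy, give or take 1.4 kcal/mol. Narrowed to this class (492 counted steps) the median correction is -3.6 kcal/mol and four in five fall between -3.9 kcal/mol and -3.3 kcal/mol; this step lies inside that range. The class's rule gives a further step's reaction energy with zero-point energy as its electronic reaction energy less 3.6 kcal/mol, give or take 0.3 kcal/mol (how far that range reaches from its median); both margins are on the correction between the two kinds of energy, neither on the level's own error. On this step, by the count of molecules alone, 5.7 kcal/mol less 3.8 kcal/mol gives 1.9 kcal/mol, 0.2 kcal/mol from the computed 2.1 kcal/mol: inside the count's margin of 1.4 kcal/mol. The class's rule on this step: 5.7 kcal/mol less 3.6 kcal/mol gives 2.1 kcal/mol, which is the computed value to the tenth; of the two the class's rule lands nearer.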